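`N/[CH:8]=[CH:4]\[C:3](O)=[CH2:7]`

The ring in which the bonds change holds four atoms at the saddle point, C3, C4, C8 and C7, in the step `N/[CH:8]=[CH:4]\[C:3](O)=[CH2:7]>>N[C@H:8]1[CH2:7][C:3](O)=[CH:4]1`. A carbon-carbon bond forms, a carbon-carbon single bond becomes a double bond and two carbon-carbon double bonds become single bonds: this pattern the step shares with the other members of its class, steps that start from one molecule, all from a public data set, all recomputed at one level. For the class it counts which bonds change and which of them share an atom, nothing else in the molecule; no member has more than 10 non-hydrogen atoms.

What is the starting molecule? It is an open chain of four carbons, a butadiene with two substituents. C7 is the methylene end, double-bonded to C3. C3 bears the hydroxyl group and is joined by a single bond to C4. C4 carries one hydrogen and is double-bonded to C8, the other end of the chain, which carries one hydrogen and the amino group. Across the C4-C8 double bond, the amino group and C3 are drawn on the same side.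

Which bonds change? The two ends of the chain, C7 and C8, are joined: C8-C7 forms. C3-C7 drops to a single bond, C4-C8 drops to a single bond, and C3-C4 rises to a double bond.

What is new in the product? It is a cyclobutene, its new double bond running from C3, with the hydroxyl group, to C4, with one hydrogen. C7 is now a methylene group in the ring, between C3 and C8. C8, bearing a hydrogen, the amino group, C4 and C7, is a stereocentre, drawn with one configuration.

B3LYP-D3(BJ)/def2-SVP, gas phase, for energies, geometries and harmonic frequencies alike; in this class one molecule passes through the saddle point, and both barriers count from the minimum at the reactant end of the path. Vibrations keep half a quantum each even at absolute zero: the zero-point energy; its change on the way to the saddle point goes into the barrier. In electronic energy the barrier is 50.1 kcal/mol, with zero-point energy 48.6 kcal/mol: this step's correction comes to -1.5 kcal/mol. The class is counted over 344 steps: their median correction is -1.3 kcal/mol, and four in five of them fall between -1.8 kcal/mol and -0.8 kcal/mol; the step told here lies inside that range. With 1.3 kcal/mol taken off, the electronic barrier met the barrier with zero-point energy within 0.5 kcal/mol in at least four of five counted steps; the same serves for a further step of the class. The rule's answer for this step is 48.8 kcal/mol, the calculated barrier 48.6 kcal/mol; they part by 0.2 kcal/mol: inside the margin.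

How often such an estimate holds was counted on some computed cases of the class; for further cases it may hold less often.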